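How far can the median of a class stand in for one of its members? One hydrogen shift on a small heterocycle serves as the test.

What happens in this case? The reactant `Oc1[n:1][cH:7]c[nH]1` is a ring of five atoms with a hydroxyl group on the carbon between its two nitrogens. One of these nitrogens bears a hydrogen; the other, N1, bears none. Beside N1 in the ring stands the carbon C7 with its hydrogen H7. With the labels in place the step is written `Oc1[nH]c[cH:7][n:1]1>>O[c+]1[nH]c[c-:7][nH:1]1`. The bond C7-H7 breaks and the bond N1-H7 forms. In the product `O[c+]1[nH:1][c-:7]c[nH]1` both nitrogens bear a hydrogen, C7 is drawn with a negative formal charge, and the carbon with the hydroxyl group is drawn with a positive one. N1 and C7 are direct neighbours, so the reacting atoms N1, H7 and C7 close a ring of three atoms at the saddle point.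

To which class does such a step belong, and over which reactions are its numbers counted?

The members of the class share this much: N1-H7 forms, and C7-H7 breaks, from one reactant molecule, in the data set of Grambow, Pattanaik and Green, computed anew at B3LYP-D3(BJ)/def2-SVP. Nothing else is shared by rule. The numbers of the class are counted over 52 of the reactions of this class from the data set of Grambow, Pattanaik and Green that we have computed anew, drawn by lot, each with a path of our own that joins its two ends.

Where does the moving hydrogen stand at the saddle points of the class? The statistics hold a median N1-H7 length of 1.18 Å at the transition states of the class, with a 90th-percentile N1-H7 length of 1.25 Å. For the other bond they hold a median C7-H7 length of 1.39 Å.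

What does the card say about the geometry of this reaction, and what does the optimised saddle point show? For the bond to nitrogen, the class card's estimate of 1.18 Å for N1-H7 at the transition state, made without this reaction, came out 0.02 Å too long. For the bond to carbon, the class card's estimate of 1.39 Å for C7-H7 at the transition state, made without this reaction, came out exactly right. The saddle point itself has lengths of 1.16 Å for N1-H7 and 1.39 Å for C7-H7 at the transition state. As for its place on the path, the transition state is central.

Now the energies, and with them a convention: unless something else is named, an energy here is an electronic energy at ωB97M-V/def2-TZVP on geometries from B3LYP-D3(BJ)/def2-SVP in the gas phase, and a barrier is counted from the minimum at the reactant end of the path.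

How high is the climb in the class? The anchor is a median barrier of the class of 75.6 kcal/mol in electronic energy above the minimum at the reactant end of the path. Beside it stands a median reaction energy of the class of 51.0 kcal/mol in electronic energy.

What does the card offer for this ring, and how good is such an offer among the reactions counted? For this reaction, the class card's estimate of 75.3 kcal/mol for the barrier in electronic energy above the minimum at the reactant end of the path at ωB97M-V/def2-TZVP//B3LYP-D3(BJ)/def2-SVP in the gas phase, made without this reaction, came out 13.3 kcal/mol too low. The test of the card on its own members yields a mean absolute error of 8.9 kcal/mol for the card's own estimate of the barrier in electronic energy (the median of the other members), each member left out in turn. In the same test, for 10% of the members the left-out estimate lies within two kcal/mol of the calculated barrier.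

What are this reaction's own energies? Between reactant and product the calculation finds a reaction energy of 52.9 kcal/mol in electronic energy between the minima at the two ends of the path at ωB97M-V/def2-TZVP//B3LYP-D3(BJ)/def2-SVP in the gas phase. The passage of H7 from C7 to N1 has a barrier of 88.6 kcal/mol in electronic energy above the minimum at the reactant end of the path at ωB97M-V/def2-TZVP//B3LYP-D3(BJ)/def2-SVP in the gas phase.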